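A: Start with the groups in `C/[CH:2]=[CH:5]/[CH2:9][CH2:8]/[CH:4]=[CH:6]/Oc1ccccc1`. C2 carries a methyl group, C6 carries the phenoxy oxygen, and C9 and C8 are two methylene carbons joined to each other. The chain runs C2, C5, C9, C8, C4, C6, with a double bond at either end of it.

B: Which bonds change?

A: The drawn reaction is `C/[CH:2]=[CH:5]/[CH2:9][CH2:8]/[CH:4]=[CH:6]/Oc1ccccc1>>C[C@@H:2]([CH:5]=[CH2:9])[C@H:6](Oc1ccccc1)[CH:4]=[CH2:8]`. C2-C6 forms and C9-C8 breaks. C5-C9 rises to a double bond, as does C8-C4, while C2-C5 and C4-C6 each drop to a single bond. In the product C2 and C6 are neighbours, C2 with the methyl group, C6 with the phenoxy oxygen, and each of them bears a vinyl group. The reacting atoms form a ring of six atoms at the transition state.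

B: Then where is the fork, with the same bonds on both paths?

A: In the shape of that ring. One path goes by a chair and leads to `[CH2:9]=[CH:5][C@@H:2](C)[C@@H:6]([CH:4]=[CH2:8])Oc1ccccc1`, the other goes by a boat and leads to `[CH2:9]=[CH:5][C@H:2](C)[C@@H:6]([CH:4]=[CH2:8])Oc1ccccc1`. The two drawn products differ in configuration at C2.

B: Two questions, then. How long are the two changing bonds at each saddle point, and how high is each barrier?

A: The optimised structures have C2-C6 at 2.09 Å and C9-C8 at 2.16 Å at the chair transition state, and C2-C6 at 2.28 Å and C9-C8 at 2.35 Å at the boat transition state. One convention here: by bond order is meant the Wiberg bond order in the IAO basis, by charge the IAO charge, at B3LYP-D3(BJ)/def2-SVP. Along the path, the transition state is central in both paths.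

B: Which of the two bonds has come further on the boat path?

A: In the calculation, at the boat transition state, C2-C6 is less advanced than C9-C8.

B: Now the barriers.

A: The level is ωB97M-V/def2-TZVP//B3LYP-D3(BJ)/def2-SVP in the gas phase, the energies are given in electronic energy and a barrier is counted from the reactant at its lowest located minimum, unless something else is named. Computed on that footing, from the chair path to the boat path the barrier in electronic energy above the reactant at its lowest located minimum at ωB97M-V/def2-TZVP//B3LYP-D3(BJ)/def2-SVP in the gas phase goes up by 10.0 kcal/mol, from 40.1 kcal/mol to 50.1 kcal/mol.

B: And the verdict between the two?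

A: The chair path is favoured over the boat path, of the paths computed.

B: What about the two products?

A: For the ends of the two paths, the reaction energy in electronic energy between the reactant and the product, each at its lowest located minimum at ωB97M-V/def2-TZVP//B3LYP-D3(BJ)/def2-SVP in the gas phase on the chair path, 1.9 kcal/mol, and that on the boat path, 2.4 kcal/mol, are about the same.

B: Where do the two saddle points differ, bond by bond?

A: At the forming bond, C2-C6 at the chair transition state, 2.09 Å, is shorter than that bond at the boat transition state, 2.28 Å. At the breaking bond, C9-C8 at the chair transition state, 2.16 Å, is shorter than that bond at the boat transition state, 2.35 Å.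

B: And the charges?

A: The two paths are about the same in the charge on C8 and the charge on C6, all at the transition state. The structures carry -0.10 e on C2 at the chair transition state and -0.12 e on C2 at the boat transition state. At the other methylene end of the ring, the charge on C9 at the boat transition state, -0.29 e, is more negative than that at the chair transition state, -0.26 e.

B: How do the barriers stand at the level of the geometries?

A: Computed there, the barrier in electronic energy above the reactant at its lowest located minimum at B3LYP-D3(BJ)/def2-SVP in the gas phase on the chair path, 34.9 kcal/mol, is lower than that on the boat path, 42.2 kcal/mol.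

B: Does the C2-C6 distance at the transition state go along with the barrier?

A: In this pair the lower barrier in electronic energy above the reactant at its lowest located minimum at ωB97M-V/def2-TZVP//B3LYP-D3(BJ)/def2-SVP in the gas phase goes with the shorter C2-C6 distance at the transition state.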